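`CC(=O)[N-:8]/[N+:1](C)=[N:2]/C.CO/[CH:6]=[CH:7]/C`

The bonds of this step change in a ring of five reacting atoms at the saddle point: N8, N1, N2, C7 and C6. The reaction is `CC(=O)[N-:8]/[N+:1](C)=[N:2]/C.CO/[CH:6]=[CH:7]/C>>CO[C@H:6]1[N:8](C(C)=O)[N:1](C)[N:2](C)[C@@H:7]1C`, and its transition state is endo. Endo and exo go by the alkene's methyl group here, and not by its ether group.

The step drawn here, read from left to right, is a 1,3-dipolar cycloaddition of an azimine to an alkene.

What does each molecule bring? The azimine is a chain of three nitrogens. N8 at one end carries the acetyl group and a formal negative charge. N1 in the middle carries a methyl group and a formal positive charge. N2 at the other end carries a methyl group and is drawn double-bonded to N1. The alkene has its double bond between C6 and C7. C6 bears a methoxy group, C7 a methyl group, and each a hydrogen, with methoxy and methyl trans as drawn.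

Which bonds change? Two bonds form: N2-C7 joins one end of the chain to the methyl-bearing carbon, and N8-C6 joins the other end to the methoxy-bearing carbon. N2-N1 drops to a single bond, and C7-C6 drops to a single bond.

What is new in the product? It holds a five-membered ring of three adjacent nitrogens and two carbons. N8 and N1 are neutral, each nitrogen now has three single bonds, and C6 and C7 are stereocentres.

The two barriers told here count from the separated molecules; in this class two molecules meet at the saddle point; all at B3LYP-D3(BJ)/def2-SVP, geometries and harmonic frequencies too, as ideal gases at 298.15 K and 1 atm each. To reach a free energy of activation the electronic barrier is corrected for zero-point energy, for thermal enthalpy and, through minus the temperature times its change, for entropy. A correction of +16.0 kcal/mol leads from this step's barrier of 5.5 kcal/mol in electronic energy to 21.5 kcal/mol in free energy. Taken alone the entropy term amounts to +15.2 kcal/mol; joining two freely moving molecules into one unit at the saddle point trades translation and rotation for vibration. 198 of this class's steps give a median correction of +15.4 kcal/mol; their middle four fifths span +14.1 kcal/mol to +16.4 kcal/mol; the step told here lies inside that range. For a further step of the class: its electronic barrier plus 15.4 kcal/mol, margin 1.3 kcal/mol: enough in at least four of five counted steps. Here: 5.5 kcal/mol plus 15.4 kcal/mol makes 20.9 kcal/mol, against 21.5 kcal/mol computed: 0.6 kcal/mol apart, inside the margin. This step's electronic barrier is better taken from ωB97M-V/def2-TZVP, which on the same geometries gives 14.2 kcal/mol.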